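Bonds to make and break in `O=c1o[cH:5][cH:9][cH:1][cH:6]1.O=C/[CH:7]=[CH:8]/c1ccco1>>O=C[C@H:7]1[C@@H:6]2C(=O)O[C@@H:5]([CH:9]=[CH:1]2)[C@@H:8]1c1ccco1`: C6-C7 and C5-C8 are the new ones, and nothing is cut outright as drawn.

The step drawn here, read from left to right, is a Diels-Alder reaction of a 2-pyrone with an alkene.

Left side, two molecules. The pyrone, `O=c1o[cH:5][cH:9][cH:1][cH:6]1`, has six ring atoms: five carbons and one oxygen. Its ring order, starting from the ring oxygen, is C5, C9, C1, C6 and then the carbonyl carbon. Written with localised bonds, C9-C5 and C6-C1 are the double bonds, and C1-C9 is the single bond between them. C5 carries one hydrogen and is bonded to the ring oxygen; C6 carries one hydrogen and is bonded to the carbonyl carbon. The alkene, `O=C/[CH:7]=[CH:8]/c1ccco1`, has its double bond between C7 and C8. C7 carries one hydrogen and a formyl group. C8 carries one hydrogen and a furan ring, attached through the furan carbon next to the furan oxygen. As drawn, the formyl group and the furan ring stand on opposite sides of C7-C8.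

Right side, one molecule: `O=C[C@H:7]1[C@@H:6]2C(=O)O[C@@H:5]([CH:9]=[CH:1]2)[C@@H:8]1c1ccco1`, a bridged lactone. The new bond C6-C7 links the pyrone carbon beside the carbonyl carbon to the formyl-bearing carbon, and the new bond C5-C8 links the pyrone carbon beside the ring oxygen to the furan-bearing carbon. Each of C9-C5, C6-C1 and C7-C8 drops to a single bond, and C1-C9 rises to a double bond. C5 and C6 are now the bridgeheads: between them run the ring oxygen with the carbonyl carbon, C9 with C1, and C8 with C7. C5, C6, C7 and C8 are stereocentres in the product, each bearing one hydrogen, with configurations as drawn.

Both levels are run on one set of geometries, from B3LYP-D3(BJ)/def2-SVP; reaction energies are differences between the separate, relaxed molecules of the two sides; all energies are electronic energies in the gas phase. From M06-2X/def2-TZVP to ωB97M-V/def2-TZVP this step's reaction energy goes from -17.9 kcal/mol to -23.1 kcal/mol: the reaction energy shifts by -5.2 kcal/mol. For this class (317 counted steps), the shift has its median at -4.1 kcal/mol; -4.7 kcal/mol to -3.5 kcal/mol holds eight of ten; this step, one of those counted, lies under that span. Given a further step of the class, the reaction energy at ωB97M-V/def2-TZVP is estimated as the one at M06-2X/def2-TZVP less 4.1 kcal/mol, give or take 0.6 kcal/mol, that span's farthest reach from its median; it is the shift's spread that the margin measures: how near either level comes to the true value is another matter. For this step the rule yields -17.9 kcal/mol less 4.1 kcal/mol, that is -22.0 kcal/mol, where ωB97M-V/def2-TZVP gives -23.1 kcal/mol, a gap of 1.1 kcal/mol, outside the margin.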